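The reactant `FC1=C[C@H](B2OCCO2)C=C1` has a five-membered carbon ring with one fluorine on a ring carbon and, on another, a boron atom held by two oxygen atoms in a second five-membered ring. With labels, the step is drawn as `F[C:6]1=[CH:8][C@H:1]([B:4]2OCCO2)[CH:7]=[CH:3]1>>F[C:6]1=[CH:3][C@@H:7]([B:4]2OCCO2)[CH:1]=[CH:8]1`. C1 carries B4 and one hydrogen. The ring neighbours of C1 are C7 and C8, each with one hydrogen. C7 is double-bonded to C3, C8 is double-bonded to C6, and the fluorine stands on C6, which is also joined to C3. As drawn, B4-C1 breaks and B4-C7 forms in the same step. C1-C8 and C3-C6 rise to double bonds, and C7-C3 and C6-C8 drop to single bonds.

The step drawn here, read from left to right, is a [1,5]-sigmatropic shift of a boryl group around a cyclopentadiene ring. The two sides of this step are mirror images of one molecule, which a drawing without stereo marks does not show: the step is degenerate.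

From the structures alone, the oxygen atoms on B4 would be expected to donate their lone pairs into the vacant p orbital of the boron. The forecaster reasoned that B4 would have to sacrifice part of this stabilization to engage C7. That cost should raise the barrier above that of a boron bearing only carbon substituents. The forecaster argued that two near-equal ends and a motion relating the breaking and forming bonds by approximate symmetry would put the transition state midway between reactant and product. The forecaster expected neither bond change to precede the other. It pictured a single continuous stage with one saddle point and no intermediate.

The setting, unless another is named: electronic energy, B3LYP-D3(BJ)/def2-SVP, the gas phase, with a barrier measured from the minimum at the reactant end of the path. Bond orders are Wiberg bond orders in the IAO basis.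

The atoms to watch along the path are B4, C1 and C7. 2% of the way along the stretch of the path in which the bonds change, the electronic energy at B3LYP-D3(BJ)/def2-SVP in the gas phase lies 2.6 kcal/mol above the minimum at the reactant end of the path; B4-C7 measures 2.28 Å (bond order 0.10), B4-C1 measures 1.59 Å (0.86).

Where does the transition state lie? 50% of the stretch of the path in which the bonds change lies before the transition state.

The same atoms come up again here: B4, C7 and C1. 50% of the way along the stretch of the path in which the bonds change, the electronic energy at B3LYP-D3(BJ)/def2-SVP in the gas phase lies 14.2 kcal/mol above the minimum at the reactant end of the path; B4-C7 measures 1.78 Å (bond order 0.50), B4-C1 measures 1.77 Å (0.52). As for the place of this saddle point, the blind forecast that the transition state would be central holds: the two forming and breaking bonds have made 49% of their change in bond order at the transition state, on average: by that measure (under 40% early, over 60% late) it is central; where it lies on the way, in per cent of the stretch, is another measure.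

Do B4-C7 and B4-C1 change together or one after the other? B4-C7 is half changed at 48% of the stretch of the path in which the bonds change; B4-C1 is half changed at 53% of that stretch. The blind forecast that the two bonds would change together along the path is left without a verdict here. With regard to the profile, the forecast that the path would run in one stage holds: along the path the bonds change in one stage.

The saddle point comes with a 14.7 kcal/mol barrier at ωB97M-V/def2-TZVP//B3LYP-D3(BJ)/def2-SVP in the gas phase, in electronic energy, above the minimum at the reactant end of the path. Beside it stands a 14.2 kcal/mol barrier at B3LYP-D3(BJ)/def2-SVP in the gas phase, in electronic energy, above the minimum at the reactant end of the path. The blind forecast of 30.0 kcal/mol for the barrier in electronic energy above the minimum at the reactant end of the path at B3LYP-D3(BJ)/def2-SVP in the gas phase was 15.8 kcal/mol too high.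

Further on, the path goes on beyond the point at 50% of the stretch of the path in which the bonds change: the energy there is still 14.2 kcal/mol above the minimum at the product end of the path. The calculation gives a reaction energy of 0.0 kcal/mol at B3LYP-D3(BJ)/def2-SVP in the gas phase, in electronic energy, between the minima at the two ends of the path.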